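How do I reason through this step, `c12c3ccccc3oc2c2c(c(=O)oc3c2ccc(C)c3)c[n:4]1.c1cc(ccc1F)[CH2:7][Br:1]>>c12oc(=O)c3c[n+:4]([CH2:7]c4ccc(cc4)F)c4c(oc5c4cccc5)c3c1ccc(C)c2.[Br-:1]`?

Take the bonds: N4-C7 forms and C7-Br1 breaks. Those are the only two bonds that change. Now look at what sits next to the reacting atoms. N4 is a ring nitrogen of the substrate, with no hydrogen on it and no formal charge. It is bonded to a ring carbon that carries a hydrogen and to a ring carbon shared with the neighbouring ring that contains an oxygen. C7 in the fluorobenzyl bromide is a methylene carbon: it bears two hydrogens, Br1 and a benzene ring with fluorine para to C7. In the product, N4 carries a formal positive charge and is bonded to C7, and Br1 stands alone as bromide. What happens here is a substitution of halide by a pyridine-type nitrogen.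

That leaves several open questions. How long are N4-C7 and C7-Br1 in the transition structure? How far has each bond changed there? Which partner gives up electrons? And what is the barrier?

Begin with the bond that breaks: the computation gives a C7-Br1 distance of 1.96 Å at the reactant end of the path. Next comes lengths of 1.91 Å for N4-C7 and 2.60 Å for C7-Br1 at the saddle point. Set beside these is N4-C7 at 1.48 Å in the path's last minimum.

Lengths alone give no measure of how far each bond has changed. For that measure, bond orders (Wiberg) and charges are those of GFN2-xTB. The computation yields a bond order of 0.41 for N4-C7 at the saddle and a bond order of 0.39 for C7-Br1. As for the electrons, the substrate has given up charge at the transition state, and the fluorobenzyl bromide has taken up charge at the transition state.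

The height of the step comes last. Both geometries and energies come from OrbMol v2, which is a neural network potential. For the number itself, counting starts at the complex of the two partners, in gas-phase electronic energy, unless noted. This step has a 39.6 kcal/mol barrier. The path was traced from a single starting conformer. The potential approximates ωB97M-V with def2-TZVPD.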